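Someone shown only the structures thinks first of the ring that this reaction closes: `F[C:2]([CH:5]=[CH2:7])=[CH2:8].N#Cc1cccc([CH:3]=[O:9])c1>>N#Cc1cccc([C@@H:3]2[CH2:8][C:2](F)=[CH:5][CH2:7][O:9]2)c1`. The step drawn here, read from left to right, is a hetero-Diels-Alder reaction of a diene with a heterodienophile. Partner A is `[CH2:7]=[CH:5][C:2](=[CH2:8])F`, which bears C2, C5, C7 and C8, and partner B is `N#Cc1cccc([CH:3]=[O:9])c1`, which bears C3 and O9.

The drawing settles the bookkeeping. The product ring has six members, and O9 stands inside it. Two bonds form, C8-C3 and C7-O9. C2-C5 rises to a double bond. C8-C2 and C5-C7 each drop to a single bond, and C3-O9 drops to a single bond as well. C2 carries the fluorine throughout, and the cyano group stands meta to the aldehyde on the benzene ring.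

The forecaster reasoned that the filled orbital of partner A would meet the empty orbital of the carbonyl. It reasoned that this empty orbital would be concentrated on carbon. The carbon-carbon bond should therefore run ahead of the carbon-oxygen bond. The forecaster argued that the fluorine on C2 would raise the orbital coefficient on C8 and would support attack of C8 on the carbonyl carbon. The forecaster thought that the cyano group would lower the empty orbital of the carbonyl somewhat. It judged the aldehyde a poor partner without a Lewis acid, and it judged the fluorine a weak help to the diene. Joining two molecules into one was expected to add a large entropy term. From these costs the forecaster inferred a figure for the barrier in free energy. The forecaster inferred a length for each forming bond as well. The carbon-oxygen bond was expected to stay long, with oxygen reluctant to commit until the carbon bond had developed. The forecaster concluded that one advanced bond, one loose bond and a moderately exergonic reaction would make the transition state central.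

Turning to the calculation, the setting, unless another is named: free energy (low modes after Grimme, 1 M), ωB97X-D/def2-SVP//B3LYP-D3(BJ)/def2-SVP, the gas phase, with a barrier measured from the separated molecules. The transition state computed for this step is the exo one; the endo one lies lower in energy. The orbitals of the separate partners come next, with the HOMO of partner A at -6.7 eV at B3LYP-D3(BJ)/def2-SVP and the LUMO of partner B at -2.5 eV at B3LYP-D3(BJ)/def2-SVP. The gap from the HOMO of partner B to the LUMO of partner A at B3LYP-D3(BJ)/def2-SVP, 6.4 eV, is larger than the gap from the HOMO of partner A to the LUMO of partner B at B3LYP-D3(BJ)/def2-SVP, 4.1 eV.

The cost of reaching the saddle point can be split by partner. The electronic distortion energy of partner A at B3LYP-D3(BJ)/def2-SVP in the gas phase, 28.1 kcal/mol, is larger than that of partner B, 12.8 kcal/mol. Against these two costs stands an electronic interaction energy of -20.8 kcal/mol between the two distorted partners at the transition state at B3LYP-D3(BJ)/def2-SVP in the gas phase. The 28.1 kcal/mol of electronic energy to distort partner A, the 12.8 kcal/mol of electronic energy to distort partner B and the electronic interaction energy of -20.8 kcal/mol between them add up to the barrier of 20.1 kcal/mol in electronic energy above the separated molecules at B3LYP-D3(BJ)/def2-SVP in the gas phase. In free energy, the calculation arrives at a 37.0 kcal/mol barrier in free energy (low modes after Grimme, 1 M) above the separated molecules at ωB97X-D/def2-SVP//B3LYP-D3(BJ)/def2-SVP in the gas phase, and the blind forecast of 30.0 kcal/mol for the barrier in free energy (low modes after Grimme, 1 M) above the separated molecules at ωB97X-D/def2-SVP//B3LYP-D3(BJ)/def2-SVP in the gas phase lies 7.0 kcal/mol under the calculated value. The step as a whole carries a reaction energy that comes to -12.6 kcal/mol in free energy (low modes after Grimme, 1 M) between the separate, relaxed molecules of the two sides at ωB97X-D/def2-SVP//B3LYP-D3(BJ)/def2-SVP in the gas phase.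

Now the geometry. The optimised saddle point has a C8-C3 distance of 2.10 Å at the transition state, and the forecast of 2.10 Å for C8-C3 is exactly the calculated value and counts as a hit. Its other forming bond shows a C7-O9 distance of 1.97 Å, and the forecast of 2.40 Å for C7-O9 is 0.43 Å longer than the calculated value. The reference for these two bonds is a C8-C3 distance of 1.54 Å at the product end of the path and a C7-O9 distance of 1.41 Å.

By bond order is meant the Wiberg bond order in the IAO basis, by charge the IAO charge, at B3LYP-D3(BJ)/def2-SVP. The new bonds stand at a bond order of 0.45 for C8-C3 at the transition state and a bond order of 0.39 for C7-O9. Within partner A the computed structure has a bond order of 1.38 for C2-C5, a bond order of 1.37 for C8-C2 and a bond order of 1.45 for C5-C7. The carbonyl of partner B shows a bond order of 1.41 for C3-O9.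

Charge moves between the molecules as well: partner A has given up 0.23 e of charge at the transition state, and partner B has taken up 0.23 e of charge at the transition state. The carbonyl carbon starts with a charge of 0.26 e on C3 at the reactant end of the path and then has a charge of 0.15 e on C3 at the transition state. The carbonyl oxygen starts with a charge of -0.38 e on O9 at the reactant end of the path and then has a charge of -0.44 e on O9 at the transition state.

What remains is the look of the saddle point. The path runs in one stage, and along the path C8-C3 and C7-O9 change together. C8-C3 has covered 46% of the way to its product bond order at the transition state, and C7-O9 has covered 40% of the way to its product bond order. The two forming bonds have made 43% of their change in bond order on average, and the blind forecast that the transition state would be central holds: the saddle point is central.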